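How does the ketene `C[C:8](=[C:6]=O)C(C)C` add across the carbonyl of the aldehyde `C[CH:3]=[O:9]` to give the four-membered lactone `CC(C)[C@@]1(C)C(=O)O[C@H]1C`, and how high is the step?

In the ketene, C8 carries a methyl group and an isopropyl group and is doubly bonded to C6, and C6 carries a doubly bonded oxygen. In the aldehyde, C3 carries a methyl group and one hydrogen and is doubly bonded to O9. The lactone joins C8, C6, O9 and C3 in one ring. C8 keeps its methyl and isopropyl groups, C3 keeps its methyl group and its hydrogen, and C6 keeps its double bond to oxygen outside the ring. Two bonds form, C8-C3 and C6-O9. C8-C6 drops to a single bond, and C3-O9 drops to a single bond.

From these structures the forecaster reasoned that O9 should attack the central ketene carbon C6. The forecaster expected C6-O9 to change before C8-C3, since C8-C3 would join two substituted carbons. The forecaster pictured a path in two stages through a single transition state. The carbon-oxygen bond should be made in the first stage, and the carbon-carbon bond should close in the second. The forecaster concluded that the transition state should be central, since the carbon-oxygen bond would be largely made while the carbon-carbon bond would still be long. The forecaster argued that no acid would activate the aldehyde carbonyl, and it reasoned that the uncatalysed step would have to pay its barrier alone.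

Now to the path itself. For every energy that comes, barriers are counted from the complex of the two partners; unless something else is named they are given in electronic energy, in the gas phase, at B3LYP-D3(BJ)/def2-SVP. For the bonds, the bond orders are of Wiberg's kind, in the IAO basis.

On the climb, look at the two pairs of atoms that are to be joined, C8 with C3 and C6 with O9. In the calculation, 24% into the stretch of the path in which the bonds change, the electronic energy at B3LYP-D3(BJ)/def2-SVP in the gas phase stands at 27.1 kcal/mol above the complex of the two partners; C8-C3 is 2.34 Å long (bond order 0.22), C6-O9 is 1.94 Å long (0.27).

Next comes the top of the path, and with it the height of the step. The calculation finds a 28.0 kcal/mol barrier in electronic energy above the complex of the two partners at B3LYP-D3(BJ)/def2-SVP in the gas phase. Beside it stands a 29.4 kcal/mol barrier in electronic energy above the complex of the two partners at ωB97M-V/def2-TZVP//B3LYP-D3(BJ)/def2-SVP in the gas phase. The blind forecast of 30.0 kcal/mol for the barrier in electronic energy above the complex of the two partners at B3LYP-D3(BJ)/def2-SVP in the gas phase lies 2.0 kcal/mol over the calculated value and counts as a hit.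

Where on the path does the transition state lie? The transition state lies at 29% of the stretch of the path in which the bonds change. The blind forecast that the transition state would be central does not hold: judged by how far the bond changes have come, the transition state is early.

Do the two new bonds change together or one after the other? C6-O9 and C8-C3 are about equally far along at the transition state. Over the whole stretch, C6-O9 is half changed at 36% of the stretch of the path in which the bonds change, and C8-C3 is half changed at 40% of that stretch. As to the sequence, the blind forecast that C6-O9 would change before C8-C3 along the path stays open: the calculation does not settle it. Then the form of the whole path: the forecast that the path would run in two stages does not hold: along the path the bonds change in one stage.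

Last, look at the same four atoms on the descent towards the lactone ring. 74% into the stretch of the path in which the bonds change, the electronic energy at B3LYP-D3(BJ)/def2-SVP in the gas phase stands at 2.7 kcal/mol above the complex of the two partners; C8-C3 is 1.76 Å long (bond order 0.84), C6-O9 is 1.40 Å long (0.95).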